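On the left of `C(C(N1CCC(CC1)c1cc(F)c[n:3]c1)=O)CC(F)(F)F.C[CH2:5][Br:2]>>c1(C2CCN(C(CCC(F)(F)F)=O)CC2)c[n+:3]([CH2:5]C)cc(c1)F.[Br-:2]`, N3 is a ring nitrogen with two ring carbons as neighbours, each bearing hydrogen. One ring position beyond one of these carbons stands fluorine. One position beyond the other stands a saturated ring, whose own nitrogen carries an acyl chain ending in a trifluoromethyl group. In the bromoethane, C5 bears Br2, a methyl group and two hydrogens. On the right, N3 bears C5 and a formal positive charge, and Br2 is a bromide ion. The bond N3-C5 forms and the bond C5-Br2 breaks. The drawing shows a halide displacement at carbon by a pyridine-type ring nitrogen.

How high does the saddle point of this step stand, and how many numbers can that one height be given? For the energies below, energies are gas-phase electronic energy, counted from the separated molecules, unless noted. OrbMol v2 (a neural network potential) supplied both geometries and energies. The calculation gives the step a barrier of 30.6 kcal/mol, in electronic energy, above the separate molecules. The path was traced from one initial conformer.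

What becomes of that figure when bare electronic energy gives way to free energy? The low modes need a word first. In the treatment after Grimme, each vibration's entropy lies between that of a harmonic oscillator and that of a free rotor, a softer vibration lying closer to the rotor, while zero-point energy and enthalpy stay harmonic. With that treatment this step has a barrier of 43.7 kcal/mol, in free energy (298 K, 1 atm, Grimme's treatment of low modes), above the separate molecules. Free energy instead of electronic energy raises the barrier from the separated molecules by 13.1 kcal/mol.

One question remains: where does the count begin? The two partners offer two zeros, and so far one of them has served. The other zero gives a barrier of 33.4 kcal/mol, in electronic energy, above the complex of the two partners. The electronic barrier is 2.8 kcal/mol higher from the partners' complex than from the separated molecules. Its free-energy counterpart is a barrier of 35.4 kcal/mol, in free energy, above the complex of the two partners. The potential imitates ωB97M-V in def2-TZVPD.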